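Look at what the forecaster had to work with. It could not see a single number of the calculation. It could see the structures, the bonds that change, the level and the medium, and what it was asked to estimate. You start where it started, from the reaction as drawn: `c1coc([CH2:6][OH:4])n1.C1CC1[CH:8]=[O:3]>>c1coc([CH:6]=[O:4])n1.C1CC1[CH2:8][OH:3]`.

As drawn, from left to right, this step is an uncatalysed transfer of two hydrogens from an alcohol to a carbonyl group.

Partner A is `[OH:4][CH2:6]c1ncco1`, which bears H6, O4, H4 and C6, and partner B is `[O:3]=[CH:8]C1CC1`, which bears O3 and C8.

Now read the drawing with me. On partner A, H6 sits on C6 and H4 sits on O4, and C6 carries a five-membered ring holding one oxygen and one nitrogen. On partner B, C8 is double-bonded to O3 and carries a three-membered carbon ring. H6-C8 and H4-O3 form, and H6-C6 and O4-H4 break. C6-O4 rises to a double bond and C8-O3 drops to a single bond.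

How high should the barrier be? The forecaster reasoned that the exchange would be costly because H6 would have to leave a weakly activated carbon and would have to reach a carbonyl group that no acid had polarised. The forecaster thought the ring on C6 would ease the change at that carbon. It expected the ring on C8 to hinder the arrival of H6. The forecaster judged that both effects would count for little against the main cost.

What should the saddle point look like? The forecaster reasoned that bonds broken and bonds formed would nearly balance, and it concluded that the transition state would be central. The forecaster expected H6-C6 to be strongly stretched there. It pictured O4-H4 stretched as well, with H4 bridging toward O3.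

Now you can turn to the calculation. For everything that comes, the level is B3LYP-D3(BJ)/def2-TZVP//B3LYP-D3(BJ)/def2-SVP in the gas phase, the energies are given in electronic energy and a barrier is counted from the complex of the two partners, unless something else is named. How many stages does the path have? The path has a single stage.

And how high is the climb? Level after level on the same structures (the saddle point and the minima on both sides, from B3LYP-D3(BJ)/def2-SVP), the barrier in electronic energy above the complex of the two partners in the gas phase reads 35.4 kcal/mol at B3LYP-D3(BJ)/def2-SVP, 38.1 kcal/mol at B3LYP-D3(BJ)/6-31G(d), 40.5 kcal/mol at ωB97M-V/def2-TZVP, 39.3 kcal/mol at ωB97X-D/def2-TZVP and 36.4 kcal/mol at B3LYP-D3(BJ)/def2-TZVP. The blind forecast of 33.0 kcal/mol for the barrier in electronic energy above the complex of the two partners at B3LYP-D3(BJ)/def2-TZVP//B3LYP-D3(BJ)/def2-SVP in the gas phase proved 3.4 kcal/mol too low. What about the balance of the whole step? Next comes a reaction energy of 8.3 kcal/mol at B3LYP-D3(BJ)/def2-TZVP//B3LYP-D3(BJ)/def2-SVP in the gas phase, in electronic energy, between the minima at the two ends of the path. At this level and between these minima, the step lies uphill of the near balance that the forecaster expected.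

Take the carbon-bound hydrogen on partner A. The path starts from an H6-C6 distance of 1.10 Å at the reactant end of the path and arrives at an H6-C6 distance of 1.35 Å at the transition state. The forecast of 1.38 Å for H6-C6 proved 0.03 Å too long, which counts as a hit.

On the oxygen side, the path starts from an O4-H4 distance of 0.98 Å at the reactant end of the path and arrives at an O4-H4 distance of 1.22 Å at the transition state. The forecast of 1.20 Å for O4-H4 proved 0.02 Å too short, which counts as a hit.

On the receiving side, the saddle point shows an H6-C8 distance of 1.35 Å and an H4-O3 distance of 1.17 Å. The path ends with an H6-C8 distance of 1.11 Å at the product end of the path and an H4-O3 distance of 0.97 Å.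

For what comes next, the charges are IAO charges and the bond orders are of Wiberg's kind, in the IAO basis, at B3LYP-D3(BJ)/def2-SVP. Which pair of frontier orbitals lies closer? The gap from the HOMO of partner A to the LUMO of partner B at B3LYP-D3(BJ)/def2-SVP, 6.3 eV, is smaller than the gap from the HOMO of partner B to the LUMO of partner A at B3LYP-D3(BJ)/def2-SVP, 6.6 eV. And the charge at the saddle point? Partner A has given up 0.17 e of charge at the transition state, and partner B has taken up 0.17 e of charge at the transition state.

What do the bonds themselves show? For the two that break, the saddle point has a bond order of 0.45 for H6-C6 at the transition state and a bond order of 0.41 for O4-H4. For the two that form, it has a bond order of 0.46 for H6-C8 and a bond order of 0.47 for H4-O3. The two carbon-oxygen bonds stand at a bond order of 1.32 for C6-O4 and a bond order of 1.29 for C8-O3.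

Put those on one scale and you can ask how far the step has come. The four forming and breaking bonds have made 50% of their change in bond order on average. At the transition state, H6-C8, H4-O3, H6-C6 and O4-H4 are about equally far along. The blind forecast that the transition state would be central holds: this is a central transition state.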